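`[H]/N=[C:5](\C(=O)O)[CH2:1][CH3:7]`

C5-H7 is the bond to be made, and C7-H7 and C1-C5 are the bonds to be broken, in `[H]/N=[C:5](\C(=O)O)[CH2:1][CH3:7]>>[CH2:7]=[CH2:1].[H]/N=[CH:5]/C(=O)O`.

The steps of one class all share one pattern of changing bonds between the same elements; in this step a carbon-hydrogen bond forms, a carbon-carbon bond breaks, a carbon-hydrogen bond breaks and a carbon-carbon single bond becomes a double bond; the members are steps that start from one molecule, taken from two public data sets and computed anew. For the class it counts which bonds change and which of them share an atom, nothing else in the molecule; no member has more than 10 non-hydrogen atoms.

What is the starting molecule? It is one open-chain acid with four carbon atoms. C5 carries a carboxylic acid group, a double bond to a nitrogen that bears one hydrogen, and a two-carbon chain. As drawn, C5 bears no hydrogen of its own.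

What does the chain offer? Its inner atom, C1, is a methylene carbon bonded to C5. Its outer atom, C7, is a methyl carbon, and H7 is one of its three hydrogens. C1 stands between C7 and C5, and no bond joins C7 to C5.

Which changes fall on these atoms? C7-H7 breaks and C5-H7 forms. C1-C5 breaks, and C1-C7 rises to a double bond, all in the same step.

Which atoms make up the ring at the saddle point? The reacting atoms C5, C1, C7 and H7 form a ring of four atoms there.

What comes out? One product is the ethene `[CH2:7]=[CH2:1]`, with C1 and C7 as its two methylene ends. The other is `[H]/N=[CH:5]/C(=O)O`, in which C5 now bears the former H7 where the chain stood.

Measured from the minimum at the reactant end of the path, the two barriers share one level, B3LYP-D3(BJ)/def2-SVP in the gas phase, which also gave geometries and harmonic frequencies; in this class one molecule passes through the saddle point. No vibration is ever at rest; what all of them keep at absolute zero is the zero-point energy, and its change enters the barrier. With zero-point energy the barrier of this step reads 76.9 kcal/mol, in electronic energy 80.1 kcal/mol: they differ by the correction, -3.2 kcal/mol. In the 270 steps counted for this class the median correction is -3.7 kcal/mol, four in five from -5.7 kcal/mol to -2.9 kcal/mol; this step's correction lies inside that range. A margin of 2.0 kcal/mol around the electronic barrier less 3.7 kcal/mol took in at least four in five of these steps: keep it for a further step. On this step the rule predicts 76.4 kcal/mol, the calculation finds 76.9 kcal/mol, 0.5 kcal/mol away, inside the margin.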